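Reading this like any other scheme, I start with what sits on the reacting atoms: `[CH2:6]=[CH2:9].C1CCC([C:8](=[O:10])[O:7][OH:2])C1>>[CH2:6]1[CH2:9][O:2]1.C1CCC([C:8]([OH:10])=[O:7])C1`. C6 and C9 are the two ends of a double bond and carry nothing but hydrogens, with no substituent next to them. The partner, `[O:10]=[C:8]([O:7][OH:2])C1CCCC1`, is a peracid with a five-membered carbon ring on its carbonyl carbon. In labels, C8 bears that ring, the carbonyl oxygen O10 and O7; O7 is bonded to O2, and O2 holds H2.

On the right side, one product is `[CH2:6]1[CH2:9][O:2]1`, a three-membered ring of two carbons and one oxygen. The other is `[O:7]=[C:8]([OH:10])C1CCCC1`, the carboxylic acid with the same five-membered ring. Comparing the two sides atom by atom, O2 now sits on both C6 and C9, and the former H2 sits on O10. C6-O2, C9-O2 and H2-O10 are the three new bonds; O2-H2 and O2-O7 are lost. C6-C9 drops to a single bond, C8-O10 drops to a single bond, and O7-C8 rises to a double bond. As drawn, from left to right, this step is an epoxidation of an alkene by a peracid (the Prilezhaev reaction).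

The structures were found once: the saddle point and the minima on both sides were optimised at B3LYP-D3(BJ)/def2-SVP, and every other level named below is a single point on those geometries. Two questions stay open. How high is the barrier for this one saddle point? And how far does that figure differ from level to level?

Unless something else is named, barriers are counted from the separated molecules and given in electronic energy, in the gas phase, at B3LYP-D3(BJ)/def2-SVP. Take the shifts one level at a time. Set against B3LYP-D3(BJ)/def2-SVP, B3LYP/6-31G(d)//B3LYP-D3(BJ)/def2-SVP moves the barrier, counted from the separated molecules, by 0.9 kcal/mol: the two values count as about the same; both barriers are in electronic energy in the gas phase. Now a different functional on the basis set of the geometry's own level: set against B3LYP-D3(BJ)/def2-SVP, ωB97X-D/def2-SVP//B3LYP-D3(BJ)/def2-SVP raises the barrier, counted from the separated molecules, by 9.7 kcal/mol; both barriers are in electronic energy in the gas phase. Keep that functional and change the basis set: set against B3LYP-D3(BJ)/def2-SVP, ωB97X-D/def2-TZVP//B3LYP-D3(BJ)/def2-SVP raises the barrier, counted from the separated molecules, by 10.5 kcal/mol; both barriers are in electronic energy in the gas phase. Last comes a third functional on that same basis set: set against B3LYP-D3(BJ)/def2-SVP, ωB97M-V/def2-TZVP//B3LYP-D3(BJ)/def2-SVP raises the barrier, counted from the separated molecules, by 10.8 kcal/mol; both barriers are in electronic energy in the gas phase.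

Now the barriers themselves, in the same order. For the path from the two starting molecules to the saddle point, the geometry's own level gives a barrier of 16.0 kcal/mol in electronic energy above the separated molecules at B3LYP-D3(BJ)/def2-SVP in the gas phase. Beside it stands a barrier of 16.9 kcal/mol in electronic energy above the separated molecules at B3LYP/6-31G(d)//B3LYP-D3(BJ)/def2-SVP in the gas phase. The next pair of levels gives a barrier of 25.7 kcal/mol in electronic energy above the separated molecules at ωB97X-D/def2-SVP//B3LYP-D3(BJ)/def2-SVP in the gas phase and a barrier of 26.5 kcal/mol in electronic energy above the separated molecules at ωB97X-D/def2-TZVP//B3LYP-D3(BJ)/def2-SVP in the gas phase. The remaining level gives a barrier of 26.8 kcal/mol in electronic energy above the separated molecules at ωB97M-V/def2-TZVP//B3LYP-D3(BJ)/def2-SVP in the gas phase.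

What about the two ends of the step, the separate starting molecules against the separate products? The geometry's own level yields a -45.8 kcal/mol reaction energy in electronic energy between the separate, relaxed molecules of the two sides at B3LYP-D3(BJ)/def2-SVP in the gas phase. Beside it stands a -44.9 kcal/mol reaction energy in electronic energy between the separate, relaxed molecules of the two sides at B3LYP/6-31G(d)//B3LYP-D3(BJ)/def2-SVP in the gas phase. The next pair of levels yields a -51.4 kcal/mol reaction energy in electronic energy between the separate, relaxed molecules of the two sides at ωB97X-D/def2-SVP//B3LYP-D3(BJ)/def2-SVP in the gas phase and a -48.9 kcal/mol reaction energy in electronic energy between the separate, relaxed molecules of the two sides at ωB97X-D/def2-TZVP//B3LYP-D3(BJ)/def2-SVP in the gas phase. The remaining level yields a -47.4 kcal/mol reaction energy in electronic energy between the separate, relaxed molecules of the two sides at ωB97M-V/def2-TZVP//B3LYP-D3(BJ)/def2-SVP in the gas phase.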